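Here is the first thought on seeing these structures: the forecaster pictured a group transfer, with dinitrogen in the role of acceptor. What is actually on the board? Partner A is `[H]/N=[C:9](\C)[CH:4](N)[OH:2]`, which bears O2, C4, H2 and C9, and partner B is `[N:1]#[N:5]`, which bears N1 and N5. In partner A, C4 carries a hydroxyl group and an amino group, and C9 carries a methyl group and an imine nitrogen. Now follow the bonds. N5-H2 and C9-N1 form. H2-O2 and C9-C4 break. C4-O2 rises to a double bond, and N1-N5 drops to a double bond. The reacting atoms form a ring of six atoms at the transition state, and the step leaves you with `[H]/N=N\C(C)=N\[H]` and `NC=O`.

How would you weigh that exchange if all you had were the drawings? The forecaster reasoned that the new carbonyl at C4 should help the step, with the amino group on C4 stabilising the developing carbonyl carbon. Against this it expected the inertness of the nitrogen-nitrogen triple bond to weigh heavily. Dinitrogen should be a very poor acceptor of both a hydrogen and a carbon centre, the forecaster argued. It concluded that the step should be clearly endothermic. The forecaster inferred that such a six-centre process should have a transition state resembling the products. It expected C9-C4 to be largely broken at the saddle point, and it expected C9-N1 to be well on its way to formation. The forecaster reasoned that nearly all the bonding changes would have to occur before any stabilisation returned. It guessed a length for each of those two bonds and a figure for the barrier, and it judged the transition state late.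

Now to the calculation. What follows is electronic energy at B3LYP-D3(BJ)/def2-SVP in the gas phase wherever nothing else is named, with each barrier counted from the separated molecules. How high is the climb? One functional gives a barrier of 93.1 kcal/mol in electronic energy above the separated molecules at M06-2X/def2-TZVP//B3LYP-D3(BJ)/def2-SVP in the gas phase. A second gives a barrier of 93.8 kcal/mol in electronic energy above the separated molecules at ωB97M-V/def2-TZVP//B3LYP-D3(BJ)/def2-SVP in the gas phase. The third figure is a barrier of 75.9 kcal/mol in electronic energy above the separated molecules at B3LYP-D3(BJ)/def2-SVP in the gas phase. The blind forecast of 62.0 kcal/mol for the barrier in electronic energy above the separated molecules at B3LYP-D3(BJ)/def2-SVP in the gas phase came out 13.9 kcal/mol too low.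

What is that barrier made of? The 98.5 kcal/mol of electronic energy to distort partner A, the 5.6 kcal/mol of electronic energy to distort partner B and the electronic interaction energy of -28.2 kcal/mol between them add up to the barrier of 75.9 kcal/mol in electronic energy above the separated molecules at B3LYP-D3(BJ)/def2-SVP in the gas phase. Between the two ends of the step lies a reaction energy of 48.9 kcal/mol in electronic energy between the separate, relaxed molecules of the two sides at B3LYP-D3(BJ)/def2-SVP in the gas phase.

Next, the geometry of the saddle point. Look at the new bond to dinitrogen: the optimised structure has a C9-N1 distance of 1.91 Å at the transition state, set against a C9-N1 distance of 1.43 Å at the product end of the path. The blind forecast of 1.75 Å for C9-N1 at the transition state came out 0.16 Å too short. What about the bond that breaks? Its path runs from a C9-C4 distance of 1.53 Å at the reactant end of the path to a C9-C4 distance of 2.50 Å at the transition state. The forecast of 2.15 Å for C9-C4 came out 0.35 Å too short. And the migrating hydrogen? H2 stands between its two neighbours with an H2-O2 distance of 1.21 Å and an N5-H2 distance of 1.25 Å.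

Which pair of frontier orbitals lies closer in energy? The gap from the HOMO of partner A to the LUMO of partner B at B3LYP-D3(BJ)/def2-SVP, 6.2 eV, is smaller than the gap from the HOMO of partner B to the LUMO of partner A at B3LYP-D3(BJ)/def2-SVP, 11.6 eV. Before you read any charges, one definition: the bond orders are of Wiberg's kind, in the IAO basis and the charges are IAO charges. Which way does charge travel between the two molecules? Partner A has given up 0.18 e of charge at the transition state, and partner B has taken up 0.18 e of charge at the transition state.

How far has each bond come by this point? Begin with the carbon-carbon bond: C9-C4 has made 82% of its change in bond order at the transition state. On the new carbon-nitrogen bond, C9-N1 has made 52% of its change in bond order. For the hydrogen's two bonds, N5-H2 has made 56% of its change in bond order, and H2-O2 has made 56% of its change in bond order. The remaining two bonds carry a bond order of 1.39 for C4-O2 and a bond order of 2.38 for N1-N5. Along the path C9-C4 changes before C9-N1. On average the four forming and breaking bonds stand at 62% of their change in bond order at the transition state. And how many stages are there? The path has a single stage. The blind forecast that the transition state would be late holds: the saddle point is late.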